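Begin at the reactant end of the path, with every bond as drawn on the left of this reaction: `C/[CH:7]=[CH:4]/[N-:5][N+:9]#[C:3]c1ccc(F)cc1>>C[C@@H:7]1[CH:4]=[N:5][N:9]=[C:3]1c1ccc(F)cc1`. Take the left side atom by atom, and start from the methyl group. It stands on C7, and C7 is double-bonded to C4. C4 is bonded to N5, which carries a formal negative charge. N5 is bonded to N9, which carries a formal positive charge. N9 is triple-bonded to C3, and C3 carries the fluorophenyl ring. You now have an open chain of five atoms: C7, C4, N5, N9, C3, with a carbon at each end. Keep these five labels in front of you for the whole lecture.

Now look across to the right side. C3-C7 forms, and that is the one new bond in the drawing. The product as drawn holds a five-membered ring. C7-C4 drops to a single bond, and N5-C4 rises to a double bond. C3-N9, triple on the left, is drawn double on the right. N5-N9 is drawn single on both sides. On the right, C7 is bonded to the methyl group, to C3, to C4 and to one hydrogen, and the molecule is drawn uncharged.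

As drawn, from left to right, this step is a 1,5-electrocyclisation of an N-vinyl nitrile imine.

You need two conventions for what comes next. Unless the sentence names something else, read every energy as electronic energy at B3LYP-D3(BJ)/def2-SVP in the gas phase and every barrier as measured from the minimum at the reactant end of the path. Charges are IAO charges and bond orders are Wiberg bond orders in the IAO basis.

Now walk along the path with me. Where does the transition state lie? The transition state comes at 34% of the stretch of the path in which the bonds change. How far has the bond change come there? Judged by how far the bond change has come at the transition state, 27% (under 40% early, over 60% late), the transition state is early; the per cent of the stretch says where it lies on the way, which is another measure. Along the path the bonds change in one stage. How high is the barrier? It comes out as a 16.6 kcal/mol barrier at B3LYP-D3(BJ)/def2-SVP in the gas phase, in electronic energy, above the minimum at the reactant end of the path, beside an 11.9 kcal/mol barrier at ωB97M-V/def2-TZVP//B3LYP-D3(BJ)/def2-SVP in the gas phase, in electronic energy, above the minimum at the reactant end of the path.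

And how does C3-C7 stand at that transition state? 34% of the way along the stretch of the path in which the bonds change, the electronic energy at B3LYP-D3(BJ)/def2-SVP in the gas phase lies 16.6 kcal/mol above the minimum at the reactant end of the path; C3-C7 measures 2.41 Å (bond order 0.32).

Stay with C3-C7 and walk on: where does it stand further along the path? 96% of the way along that stretch, the energy lies at -11.9 kcal/mol; C3-C7 measures 1.66 Å (bond order 0.93). At 96% of that stretch the path is not yet at its end: the energy there lies 25.1 kcal/mol above the minimum at the product end of the path. The step comes out with a -37.0 kcal/mol reaction energy at B3LYP-D3(BJ)/def2-SVP in the gas phase, in electronic energy, between the minima at the two ends of the path. B3LYP-D3(BJ)/def2-SVP puts this step's reaction energy too high: on the same geometries ωB97M-V/def2-TZVP gives -49.9 kcal/mol.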